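What happens when `C[Si](C)(C)O[C:5]1=[CH:9][CH:8]=[CH:1]C1` meets `N#C[C:4]#[CH:6]`, and which way round does the alkyne go on?

Let us start with the ring of six atoms in which the bonds change: C5, C9, C8 and C1 of the diene, and C4 and C6 of the alkyne. Look at what each atom carries. C5 bears the silyloxy oxygen, C4 bears the cyano group and C6 bears a hydrogen. A methylene carbon links C1 and C5, and it stays as the bridge in the product.

The diene has two ends, C5 and C1, and the alkyne has two ends, C4 and C6, so there are two ways to pair them. The meta path is drawn as `C[Si](C)(C)O[C:5]1=[CH:9][CH:8]=[CH:1]C1.N#C[C:4]#[CH:6]>>C[Si](C)(C)O[C@:5]12C[C@H:1]([CH:8]=[CH:9]1)[C:4](C#N)=[CH:6]2`. Here C5-C6 forms and C1-C4 forms, so C6 ends up between the carbon with the oxygen and the carbon with the cyano group. The ortho path is drawn as `C[Si](C)(C)O[C:5]1=[CH:9][CH:8]=[CH:1]C1.N#C[C:4]#[CH:6]>>C[Si](C)(C)O[C@:5]12C[C@H:1]([CH:8]=[CH:9]1)[CH:6]=[C:4]2C#N`. Here C5-C4 forms and C1-C6 forms, so those two groups end up on neighbouring carbons.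

Much is shared. On each path C5-C9 and C8-C1 drop to a single bond, C9-C8 rises to a double bond, and the triple bond between C4 and C6 becomes a double bond. The open questions concern the two new bonds. How far apart are their atoms at each transition state? How far has each bond come? How high is each barrier?

Walk along the meta path to begin with. Its transition state shows lengths of 2.13 Å for C5-C6 and 2.36 Å for C1-C4 at the meta transition state. Distance is one measure and bond order is another. The bond orders are of Wiberg's kind, in the IAO basis, at B3LYP-D3(BJ)/def2-SVP. On that measure, C5-C6 has made 36% of its change in bond order at the meta transition state, and C1-C4 has made 26% of its change in bond order.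

Now take the same walk on the ortho path, where C5 and C1 have exchanged their partners. Its transition state shows lengths of 2.85 Å for C5-C4 and 2.01 Å for C1-C6 at the ortho transition state. In bond order, C5-C4 has made 10% of its change in bond order, and C1-C6 has made 44% of its change in bond order.

With both saddle points in view, we can turn to the energies. The level is ωB97M-V/def2-TZVP//B3LYP-D3(BJ)/def2-SVP in the gas phase, the energies are given in electronic energy and a barrier is counted from the separated molecules, unless something else is named. For this pair of paths, from the meta path to the ortho path the barrier in electronic energy above the separated molecules at ωB97M-V/def2-TZVP//B3LYP-D3(BJ)/def2-SVP in the gas phase goes down by 3.1 kcal/mol, from 14.8 kcal/mol to 11.7 kcal/mol. As for the verdict, the ortho path is favoured over the meta path, of the paths computed.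

What sets the two saddle points apart? Begin with the distances inside each one. On the meta path, C5-C6 at the meta transition state, 2.13 Å, is shorter than C1-C4, 2.36 Å. On the ortho path, C5-C4 at the ortho transition state, 2.85 Å, is longer than C1-C6, 2.01 Å. How do the two new bonds stand on the ortho path? At the ortho transition state, C5-C4 is less advanced than C1-C6.

Where along the reaction do these saddle points lie? The transition state is early in both paths.

And the products, once they have relaxed? The reaction energy in electronic energy between the separate, relaxed molecules of the two sides at ωB97M-V/def2-TZVP//B3LYP-D3(BJ)/def2-SVP in the gas phase on the meta path, -38.8 kcal/mol, and that on the ortho path, -39.5 kcal/mol, are about the same.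

One pair of numbers remains, from the method that produced the geometries: the barrier in electronic energy above the separated molecules at B3LYP-D3(BJ)/def2-SVP in the gas phase on the ortho path, 2.2 kcal/mol, is lower than that on the meta path, 9.5 kcal/mol.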